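`c1ccc([C@H:7]([F:4])[CH2:2][SiH3:1])nc1`

Drawing before anything else. On the left, C7 carries the fluorine F4, one hydrogen and a pyridine ring, attached through the ring carbon next to the ring nitrogen. Its neighbour C2 is a methylene carbon bearing the silyl group, whose silicon Si1 has three hydrogens. The reaction as drawn: `c1ccc([C@H:7]([F:4])[CH2:2][SiH3:1])nc1>>[F:4][SiH3:1].c1ccc([CH:7]=[CH2:2])nc1`.

As drawn, from left to right, this step is a four-centre beta-elimination of a 2-substituted ethylsilane.

The left side is a single molecule, `[F:4][C@H:7]([CH2:2][SiH3:1])c1ccccn1`, with F4 and Si1 on neighbouring carbons of the chain, and C7 is drawn as a stereocentre with its configuration marked. The right side has two molecules. One is fluorosilane, `[F:4][SiH3:1]`, which holds Si1 and F4. The other is a vinylpyridine, `[CH2:2]=[CH:7]c1ccccn1`, which holds C2 and C7. In it, C7 is the vinyl carbon on the ring, with no stereocentre marked, and C2 is the methylene end.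

New on the product side is Si1-F4. Gone are Si1-C2 and C7-F4. C2-C7 rises to a double bond. That makes one bond formed and two broken, and the silicon and the fluorine, drawn on separate carbons on the left, end up bonded to each other in the smaller product.

The two reaction energies told here are taken between the separate, relaxed molecules of the two sides, as the product side's energy less the reactant side's; the level is B3LYP-D3(BJ)/def2-SVP in the gas phase, for geometries and harmonic frequencies too; throughout this class one molecule becomes two. A correction of -2.4 kcal/mol leads from this step's reaction energy of -7.3 kcal/mol in electronic energy to -9.7 kcal/mol with zero-point energy. Zero-point energy is what vibrations hold even at absolute zero; two molecules made from one have fewer vibrations together than the one had. Across all classes, over 8,144 computed steps in which one molecule becomes two (none larger than 24 non-hydrogen atoms), around a median of -3.8 kcal/mol, four in five of the corrections lie from -5.0 kcal/mol to -2.4 kcal/mol; where no class is known, take 3.8 kcal/mol off the electronic reaction energy and keep a margin of 1.4 kcal/mol. Within the class, over 158 counted steps, the correction has its median at -2.2 kcal/mol; -3.1 kcal/mol to -1.8 kcal/mol holds four of five; the step told here stands inside that range. The finer rule puts the reaction energy with zero-point energy of a further step of the class at its electronic reaction energy less 2.2 kcal/mol, margin 0.9 kcal/mol (how far that range reaches from its median); it is the correction's spread that the margin measures: how accurate the reaction energy is at this level is another matter. On this step, by the count of molecules alone, -7.3 kcal/mol less 3.8 kcal/mol gives -11.1 kcal/mol, 1.4 kcal/mol from the computed -9.7 kcal/mol: inside the count's margin of 1.4 kcal/mol. The class's rule yields -7.3 kcal/mol less 2.2 kcal/mol, that is -9.5 kcal/mol, and leaves 0.2 kcal/mol to the computed -9.7 kcal/mol: inside the class's margin of 0.9 kcal/mol; here the class's rule comes nearer.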